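Bonds to account for in `COC(=O)[C@@:10]12[N:5]=[N:4][C@@H:3]([N:11]=[N:2]1)[C:8](C)=[C:9]2CO>>COC(=O)[c:10]1[n:5][n:4][cH:3][c:8](C)[c:9]1CO.[N:11]#[N:2]`: C10-N2 and N11-C3 break, and no pair of atoms unbonded on the left gets a bond on the right. The step drawn here, read from left to right, is a retro-Diels-Alder loss of dinitrogen from the bicyclic adduct of an azine and an alkyne.

Left side, one molecule. C10 and C3 are the bridgeheads, and three bridges of two atoms each span them: N5 and N4, joined by a double bond; N2 and N11, also joined by a double bond; C9 and C8, again joined by a double bond. N5 and N2 hang on C10, with C9 as its third ring neighbour. N4 and N11 hang on C3, with C8 as its third ring neighbour.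

What sits at the reacting atoms: C10 carries the methyl ester group as its fourth substituent, and C3 carries one hydrogen. Next to them, C9 carries a hydroxymethyl group and C8 a methyl group.

Right side, two molecules. One is dinitrogen, made of N2 and N11. The other is an aromatic six-membered ring of C10, N5, N4, C3, C8 and C9, with its two nitrogens adjacent. These six atoms already form one of the rings of the bicycle on the left.

N2-N11, a double bond on the left, is a triple bond on the right. C10-N5, C10-C9, C3-N4 and C3-C8, single on the left, gain double-bond character as bonds of the aromatic ring. N4-N5 and C9-C8, double on the left, are bonds of that same ring on the right.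

Both levels are run on one set of geometries, from B3LYP-D3(BJ)/def2-SVP; all energies are electronic energies in the gas phase; reaction energies are differences between the separate, relaxed molecules of the two sides. At B3LYP/def2-SVP this step's reaction energy is -67.0 kcal/mol; at B3LYP-D3(BJ)/def2-SVP it is -61.8 kcal/mol: a shift of +5.2 kcal/mol. Within the class, over 44 counted steps, shifts run from +5.0 kcal/mol to +5.3 kcal/mol in eight cases of ten, with a median of +5.1 kcal/mol; among those counted, this step lies inside that span. With a further step of this class in hand, the reaction energy at B3LYP-D3(BJ)/def2-SVP is estimated as the one at B3LYP/def2-SVP plus 5.1 kcal/mol, usually to within 0.2 kcal/mol, as far as that span reaches from the median; it is the shift's spread that the margin measures: how near either level comes to the true value is another matter. Worked on this step, -67.0 kcal/mol plus 5.1 kcal/mol makes -61.9 kcal/mol; the calculation at B3LYP-D3(BJ)/def2-SVP has -61.8 kcal/mol, a gap of 0.1 kcal/mol, inside the margin.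

How often such an estimate holds was counted on some computed cases of the class; for further cases it may hold less often.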